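`FC(F)(F)/[CH:5]=[CH:3]/[CH:4]=[CH2:8].O=C[C:6](Br)=[CH2:1]`

Six atoms make up the ring in which the bonds change: C8, C4, C3, C5, C1 and C6. What has to be known is what happens along that ring, and the drawn reaction answers it. For the trifluoromethyl member it is `FC(F)(F)/[CH:5]=[CH:3]/[CH:4]=[CH2:8].O=C[C:6](Br)=[CH2:1]>>O=C[C@:6]1(Br)[CH2:8][CH:4]=[CH:3][C@@H:5](C(F)(F)F)[CH2:1]1`. Two bonds form, C8-C6 and C5-C1, and none breaks. C4-C3 rises to a double bond. C8-C4 drops to a single bond, C3-C5 drops to a single bond, and C6-C1 drops to a single bond. The reacting atoms form this ring of six atoms in all nine members.

What, then, differs between them? Only the group on C5. The partner `[CH2:1]=[C:6](Br)C=O` stays the same throughout, with bromine and the aldehyde group on C6 and a methylene end at C1. The diene also keeps its bare methylene end at C8. The varied group therefore stands on an atom of the forming bond C5-C1, while C3 and C4 separate it from C8. Sorted by the atom bound to C5, the members fall into three groups. In the trifluoromethyl, methoxymethyl, cyclopropyl, ethyl and methyl members that atom is carbon. In the methoxy member, with the diene `C=C/C=C/OC`, it is oxygen. In the bromo, chloro and fluoro members it is a halogen.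

The drawings leave open how high each barrier stands, and a number needs its terms stated: what follows is electronic energy at ωB97M-V/def2-TZVP on geometries from B3LYP-D3(BJ)/def2-SVP in the gas phase wherever nothing else is named, with each barrier counted from the separated molecules. The members are compared by their exo transition states, and the endo ones are left out. Taking the members in pairs, the barrier in electronic energy above the separated molecules at ωB97M-V/def2-TZVP//B3LYP-D3(BJ)/def2-SVP in the gas phase for the trifluoromethyl member, 17.4 kcal/mol, is higher than that for the methoxymethyl member, 15.3 kcal/mol. The bromo and cyclopropyl members come next: the barrier in electronic energy above the separated molecules at ωB97M-V/def2-TZVP//B3LYP-D3(BJ)/def2-SVP in the gas phase for the bromo member, 17.6 kcal/mol, is higher than that for the cyclopropyl member, 16.5 kcal/mol. For the methoxy and chloro members, the barrier in electronic energy above the separated molecules at ωB97M-V/def2-TZVP//B3LYP-D3(BJ)/def2-SVP in the gas phase for the methoxy member, 18.5 kcal/mol, and that for the chloro member, 17.6 kcal/mol, are about the same. The ethyl and methyl members form another pair: the barrier in electronic energy above the separated molecules at ωB97M-V/def2-TZVP//B3LYP-D3(BJ)/def2-SVP in the gas phase for the ethyl member, 16.2 kcal/mol, and that for the methyl member, 16.6 kcal/mol, are about the same. The fluoro member remains, with a barrier for the fluoro member of 17.1 kcal/mol in electronic energy above the separated molecules at ωB97M-V/def2-TZVP//B3LYP-D3(BJ)/def2-SVP in the gas phase. The nine members span a range of 3.2 kcal/mol between the lowest and the highest value of the barrier in electronic energy above the separated molecules at ωB97M-V/def2-TZVP//B3LYP-D3(BJ)/def2-SVP in the gas phase in the series.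

Do these energies have a counterpart in the structures at the saddle point? To ask that, one has to know how far each system has travelled on reaching it, and the terms again come before the numbers: the charges are IAO charges and the bond orders are of Wiberg's kind, in the IAO basis, at B3LYP-D3(BJ)/def2-SVP. On position, the transition state is early in all nine members. For two members with different atoms on C5, on average the two forming bonds stand at 37% of their change in bond order at the transition state of the methoxy member, and on average the two forming bonds stand at 35% of their change in bond order at the transition state of the methoxymethyl member. Which of the two new bonds has come further? At the transition state of the methoxymethyl member, C8-C6 is less advanced than C5-C1, and C5-C1 is further along than C8-C6 at the transition state of the bromo member.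

One distance can be followed in every member: C8-C6, the forming bond that does not touch the varied group's carbon. The calculation places C8-C6 at 2.55 Å at the transition state of the trifluoromethyl member, C8-C6 at 2.57 Å at the transition state of the methoxymethyl member and C8-C6 at 2.49 Å at the transition state of the bromo member. The next three members have C8-C6 at 2.47 Å at the transition state of the cyclopropyl member, C8-C6 at 2.34 Å at the transition state of the methoxy member and C8-C6 at 2.49 Å at the transition state of the chloro member. The last three have C8-C6 at 2.54 Å at the transition state of the ethyl member, C8-C6 at 2.53 Å at the transition state of the methyl member and C8-C6 at 2.55 Å at the transition state of the fluoro member.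

Does this distance go along with the barrier across the nine members?

Among the nine members, in every pair that differs in both, the lower barrier in electronic energy above the separated molecules at ωB97M-V/def2-TZVP//B3LYP-D3(BJ)/def2-SVP in the gas phase goes with the longer C8-C6 distance at the transition state; in five further pairs the barrier differs though that distance does not.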